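`COC(=O)C[C@:5]1(C)[CH2:6][O:2][C:8]1=O`

Which bonds have to be made and broken among C5, C6, O2 and C8? You read them off the reaction as drawn: `COC(=O)C[C@:5]1(C)[CH2:6][O:2][C:8]1=O>>COC(=O)C[C:5](C)=[C:8]=O.[CH2:6]=[O:2]`. As drawn, from left to right, this step is a [2+2] cycloreversion of a beta-lactone to a ketene and a carbonyl compound.

What do you have on the left? It is one neutral molecule with a four-membered ring, and you can walk round that ring from C5 to C6, from C6 to O2, from O2 to C8 and from C8 back to C5. C6 is a methylene carbon with two hydrogens. O2 is the ring oxygen, held by single bonds to C6 and C8. C8 is a carbonyl carbon, and its oxygen stands outside the ring and carries no label. C5 has four carbon neighbours: C6, C8, a methyl group and a methylene group that links it to a methyl ester. C5 is also the one stereocentre in the drawing.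

Which bonds are lost? C5-C6 breaks, and O2-C8 breaks. Look at the ring again, and you see that these two bonds share no atom. What becomes of the other two ring bonds? C5-C8 rises to a double bond, and C6-O2 rises to a double bond.

What stands on the right, then? The ring is gone, and there are two molecules in place of one. C8 now bears two double bonds, one to C5 and one to its oxygen. C5 now has three neighbours and is a stereocentre no longer. C6 and O2 leave as formaldehyde. The methyl group and the ester side chain appear on the right as drawn on the left.

In this class one molecule passes through the saddle point; level, geometries and harmonic frequencies: B3LYP-D3(BJ)/def2-SVP, gas phase; both barriers count from the reactant at its lowest located minimum. Zero-point energy is what a molecule's vibrations keep at absolute zero; a barrier takes in its change from starting point to saddle point. In electronic energy 61.7 kcal/mol, with zero-point energy 58.6 kcal/mol: this reaction's correction comes to -3.1 kcal/mol. Four in five of 166 counted reactions of the class show a correction from -3.5 kcal/mol to -2.6 kcal/mol, median -3.0 kcal/mol. What to try on a further reaction of the class: take off 3.0 kcal/mol, allow a margin of 0.5 kcal/mol; at least four cases in five stayed inside that. For this reaction the median correction gives 58.7 kcal/mol, the computed barrier 58.6 kcal/mol: a gap of 0.1 kcal/mol, inside the margin.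

How often such an estimate holds was counted on some computed cases of the class; for further cases it may hold less often.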